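How high is the barrier for this turn? I have no figure yet, only a drawing, and I start there. `O=S(=O)(Nc1nccs1)c1ccc([O:3][c:6]2ccc(Cl)[cH:4][c:2]2-[c:10]2[n:5]([CH3:1])nc[c:9]2[F:7])c(F)c1` I read it from the middle outward. OrbMol v2, a neural network potential, gave the structures and energies. I look for the moving bond first. It is C10-C2. It joins a pyrazole ring at C10 to a benzene ring at C2. That benzene ring carries a chlorine on the carbon beside C4. The far end of the molecule, through O3, is a second benzene ring with a fluorine and a sulfonamide that ends in a thiazole ring. I set that tail aside for now. What happens here is a biaryl-type turn through the plane. Next to the axis, C6 bears an ether oxygen, C4 bears a hydrogen, N5 bears a methyl group and C9 bears a fluorine. The drawing leaves me several questions. Which atoms meet as the rings pass? How far does the turn carry? How close do the atoms come? Does the bond C10-C2 stretch on the way through? Does the angle at C10 open? Do the start and the end sit level? I take them in order. In the flat form N5 lines up with C4, and C9 with C6. The passage with N5 facing C6 was not computed. The twist about C10-C2 is about 50° in the form it leaves, 2° at the transition state and about 55° in the form it reaches. At the transition state the dihedral angle N5-C10-C2-C6 comes to -176°. Now I look at the contacts. On the edge where N5 faces C4, the closest contact at the transition state is H1···H4 at 1.98 Å. Where C9 passes C6, F7···O3 closes to 2.46 Å at the transition state. Then I check the bond itself. In the form it leaves C10-C2 is 1.47 Å, at the transition state 1.49 Å, in the form it reaches 1.47 Å. The angle C9-C10-C2 is 131° in the form it leaves, 133° at the transition state and 131° in the form it reaches. I come back to my first question. The scale is gas-phase electronic energy, and a barrier counts from the first minimum. The path runs through a saddle point 9.9 kcal/mol above the start. Only one starting conformer was followed. Start and end differ by 0.0 kcal/mol and count as level. I note the origin of these figures last. The potential learned from ωB97M-V/def2-TZVPD.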